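`Clc1ccc([N:3]=[N+:1]=[N-:2])cc1.CC(=O)OC[C:5]#[C:6]C`

Look first at what sits on the reacting atoms. In the azide, N3 carries a benzene ring with a chlorine atom para to it, and N2 is the terminal nitrogen, joined only to N1. In the alkyne, C6 carries a methyl group, while C5 carries a methylene group that holds the oxygen of an acetate ester. Here is the step as drawn: `Clc1ccc([N:3]=[N+:1]=[N-:2])cc1.CC(=O)OC[C:5]#[C:6]C>>CC(=O)OC[c:5]1[n:2][n:1][n:3](-c2ccc(Cl)cc2)[c:6]1C`. Reading the drawing, N3-C6 forms and N2-C5 forms. The product carries a five-membered ring of three nitrogens and two carbons.

The step drawn here, read from left to right, is a 1,3-dipolar cycloaddition of an azide to an alkyne.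

What barrier should you expect from these structures alone? The forecaster reasoned that neither C5 nor C6 bears a strongly activating group. It thought the ester group too remote to pull much. The forecaster reasoned that both alkyne carbons are shielded by their substituents. The forecaster judged an aryl azide with a dialkyl alkyne to be a sluggish thermal pairing. It expected a barrier above that of a terminal or electron-poor alkyne. And the energy released? The forecaster reasoned that two new sigma bonds and the new ring should outweigh the lost triple bond and the lost azide. It expected the neighbouring ring substituents to temper that release slightly.

Now, how high is the climb? Unless something else is named, barriers are counted from the separated molecules and given in electronic energy, in the gas phase, at ωB97M-V/def2-TZVP//B3LYP-D3(BJ)/def2-SVP. The calculation gives a barrier that comes to 18.8 kcal/mol above the separated molecules, in electronic energy at ωB97M-V/def2-TZVP//B3LYP-D3(BJ)/def2-SVP in the gas phase. Concerning the barrier itself, the blind forecast of 28.0 kcal/mol for the barrier in electronic energy above the separated molecules at ωB97M-V/def2-TZVP//B3LYP-D3(BJ)/def2-SVP in the gas phase was 9.2 kcal/mol too high.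

Does that figure stay put when you change the kind of energy? Next along the line stands a barrier that comes to 19.5 kcal/mol above the separated molecules, in electronic energy with zero-point energy at ωB97M-V/def2-TZVP//B3LYP-D3(BJ)/def2-SVP in the gas phase. Then you meet a barrier that comes to 19.2 kcal/mol above the separated molecules, in enthalpy at ωB97M-V/def2-TZVP//B3LYP-D3(BJ)/def2-SVP in the gas phase. The free energy of activation is the difference in Gibbs free energy between the saddle point and the starting state, the quantity that enters the rate of the step. For this step you read a barrier that comes to 33.0 kcal/mol above the separated molecules, in free energy (harmonic, 1 atm) at ωB97M-V/def2-TZVP//B3LYP-D3(BJ)/def2-SVP in the gas phase. A second treatment of the vibrations brings you to a barrier that comes to 34.0 kcal/mol above the separated molecules, in free energy (low modes after Grimme, 1 atm) at ωB97M-V/def2-TZVP//B3LYP-D3(BJ)/def2-SVP in the gas phase. Switch the standard state and you land on a barrier that comes to 31.1 kcal/mol above the separated molecules, in free energy (harmonic, 1 M) at ωB97M-V/def2-TZVP//B3LYP-D3(BJ)/def2-SVP in the gas phase. Its partner is a barrier that comes to 32.1 kcal/mol above the separated molecules, in free energy (low modes after Grimme, 1 M) at ωB97M-V/def2-TZVP//B3LYP-D3(BJ)/def2-SVP in the gas phase.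

Until now every count began at the separated molecules. Where else can it begin? The two partners form a complex at the reactant end of the path, and from that minimum you get a barrier that comes to 27.5 kcal/mol above the complex of the two partners, in electronic energy at ωB97M-V/def2-TZVP//B3LYP-D3(BJ)/def2-SVP in the gas phase. The same zero also yields a barrier that comes to 27.7 kcal/mol above the complex of the two partners, in free energy (harmonic, 1 M) at ωB97M-V/def2-TZVP//B3LYP-D3(BJ)/def2-SVP in the gas phase. How far apart do the two zeros lie? Counted from the complex of the two partners the barrier in electronic energy at B3LYP-D3(BJ)/def2-SVP in the gas phase is 11.5 kcal/mol higher than counted from the separated molecules. The depth of the complex is no sharp number here: in a double-zeta basis close partners borrow each other's basis functions, and that lowers both the complex and the transition state by a few kcal/mol against the separated molecules.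

Where does the step lead? The path closes with a reaction energy of -62.3 kcal/mol between the minima at the two ends of the path, in electronic energy at ωB97M-V/def2-TZVP//B3LYP-D3(BJ)/def2-SVP in the gas phase. The same two ends also show a reaction energy of -58.7 kcal/mol between the minima at the two ends of the path, in electronic energy at B3LYP-D3(BJ)/def2-SVP in the gas phase. The two sides show a reaction energy of -74.2 kcal/mol between the separate, relaxed molecules of the two sides, in electronic energy at ωB97M-V/def2-TZVP//B3LYP-D3(BJ)/def2-SVP in the gas phase. The blind forecast of -62.0 kcal/mol for the reaction energy in electronic energy between the separate, relaxed molecules of the two sides at ωB97M-V/def2-TZVP//B3LYP-D3(BJ)/def2-SVP in the gas phase was 12.2 kcal/mol too high.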